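`Cl[C:3]1=[CH:6]C[CH:9]=[CH:1]1.FC(F)[CH:8]=[O:2]>>FC(F)[C@@H:8]1[C@@H:9]2C[C@@H:6]([C:3](Cl)=[CH:1]2)[O:2]1`

`Cl[C:3]1=[CH:6]C[CH:9]=[CH:1]1.COC(OC)[CH:8]=[O:2]>>COC(OC)[C@@H:8]1[C@@H:9]2C[C@@H:6]([C:3](Cl)=[CH:1]2)[O:2]1`

The two reactions shown share their class: either one, taken from left to right as drawn, is a hetero-Diels-Alder reaction of a diene with a heterodienophile.

The difluoromethyl member and the dimethoxymethyl member have the same diene on the left-hand side, the five-membered carbon ring `Cl[C:3]1=[CH:6]C[CH:9]=[CH:1]1`. It carries chlorine on C3, has double bonds between C3 and C6 and between C9 and C1, and has a methylene carbon linking C6 and C9. Beside it stands an aldehyde with carbonyl carbon C8 and oxygen O2: `FC(F)[CH:8]=[O:2]` in the difluoromethyl member, `COC(OC)[CH:8]=[O:2]` in the dimethoxymethyl member. The right-hand side holds one molecule, `FC(F)[C@@H:8]1[C@@H:9]2C[C@@H:6]([C:3](Cl)=[CH:1]2)[O:2]1` in the difluoromethyl member and `COC(OC)[C@@H:8]1[C@@H:9]2C[C@@H:6]([C:3](Cl)=[CH:1]2)[O:2]1` in the dimethoxymethyl member, a bicycle in which the methylene carbon bridges C6 and C9. In both members two bonds form: C9-C8 and C6-O2. No link between two atoms of the left-hand side is gone. C3-C6, C9-C1 and C8-O2 each drops to a single bond, and C1-C3 rises to a double bond. The one group that is changed stands on C8: difluoromethyl in the difluoromethyl member, dimethoxymethyl in the dimethoxymethyl member. On the left-hand side it sits on the aldehyde carbon; on the right-hand side it sits on the same atom, now a ring carbon bonded to C9 and O2. On each side, then, it sits on an atom whose bonds change.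

What is compared throughout is the electronic reaction energy in the gas phase; structures are not part of the comparison: reactants and products are those optimised at B3LYP-D3(BJ)/def2-SVP for both levels; a difference of 1.0 kcal/mol or less is too close to call; above that, the lower reaction energy is the more negative or less positive one; for both members the reaction energy is taken between the separate, relaxed molecules of the two sides, right-hand side less left-hand side.

The difluoromethyl member's reaction energy at B3LYP/def2-SVP amounts to -11.1 kcal/mol, the dimethoxymethyl member's to -7.0 kcal/mol; the difference comes to 4.1 kcal/mol, and the lower value belongs to the difluoromethyl member.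

The difluoromethyl member has a reaction energy of -17.5 kcal/mol at B3LYP-D3(BJ)/def2-SVP, the dimethoxymethyl member one of -14.4 kcal/mol; the difference comes to 3.1 kcal/mol, and the lower value belongs to the difluoromethyl member.

The difference, the dimethoxymethyl member's reaction energy less the difluoromethyl member's, is itself a reaction energy: that of a formal exchange, the dimethoxymethyl member's reaction run forwards and the difluoromethyl member's run backwards.

The shifts from B3LYP/def2-SVP to B3LYP-D3(BJ)/def2-SVP are -6.4 kcal/mol (the difluoromethyl member) and -7.4 kcal/mol (the dimethoxymethyl member); that takes the difference from +4.1 kcal/mol to +3.1 kcal/mol: a change of 1.0 kcal/mol.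

From 1,358 reactions of this class 1,499 pairs were formed and counted: a reaction energy shifts by 6.8 kcal/mol in the median, a difference by 0.4 kcal/mol (sizes only); eight in ten differences change by 1.3 kcal/mol at most; for the 1,148 pairs that can be ranked at B3LYP/def2-SVP, the ranking at B3LYP-D3(BJ)/def2-SVP is the same in 1,013, reversed in 6 and too close to call in 129; this pair was itself counted for the class.

On a further pair from this class, the difference at B3LYP/def2-SVP serves as the estimate at B3LYP-D3(BJ)/def2-SVP, to within 1.3 kcal/mol eight times out of ten; in 1,013 of the 1,148 ranked pairs the lower member stays the same; for a single reaction energy the median shift is 6.8 kcal/mol: at least twice a difference's 0.4 kcal/mol; agreement between the two settings is counted; the accuracy of either level is a separate matter.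

In this pair the difference changes by 1.0 kcal/mol, within the rule's 1.3 kcal/mol; the ranking is the same both times: the difluoromethyl member lies lower at B3LYP/def2-SVP and at B3LYP-D3(BJ)/def2-SVP.

How often such an estimate holds was counted on some computed cases of the class; for further cases it may hold less often.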